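Look at this reaction with me: `CO[C:1](=[CH2:2])[O:7][CH2:6][C:3]#[C:9]C(C)C>>CO[C:1]([CH2:2][C:9](C(C)C)=[C:3]=[CH2:6])=[O:7]`. On the left, C1 carries a methoxy group and O7, and it is double-bonded to the methylene carbon C2. O7 leads on to the methylene carbon C6, C6 is joined to C3, and C3 is triple-bonded to C9, which bears the isopropyl group. On the right, C1 is the carbonyl carbon of a methyl ester, and C2 is a methylene group between C1 and C9. C3 sits between C9 and C6 as the central carbon of the allene, and C9 still bears the isopropyl group. Which bonds must change? C2-C9 forms and O7-C6 breaks. C1-O7 rises to a double bond, C2-C1 drops to a single bond, C6-C3 rises to a double bond and C3-C9 drops from a triple to a double bond. At the transition state the reacting atoms form a ring of six atoms. As drawn, from left to right, this step is a propargyl Claisen-type [3,3]-sigmatropic rearrangement to an allene.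

What would you predict from these structures alone? The forecaster reasoned that the two bond changes would be coupled through that one ring, so the path should run in one stage. It expected the conversion of the ketene acetal into an ester to outweigh the cost of making the allene. The forecaster concluded that so downhill a step should have an early transition state. The forecaster reasoned that the electron-rich ketene acetal end would strongly assist the cleavage of O7-C6. It expected O7-C6 to change before C2-C9. The forecaster guessed a height for the barrier as well.

Now walk the path with me from the reactant end, and note that unless something else is named, an energy here is an electronic energy at B3LYP-D3(BJ)/def2-SVP in the gas phase and a barrier is counted from the minimum at the reactant end of the path. Bond orders are Wiberg bond orders in the IAO basis. Keep your eye on C2-C9 and O7-C6: at 4% of the stretch of the path in which the bonds change, the electronic energy at B3LYP-D3(BJ)/def2-SVP in the gas phase is 10.2 kcal/mol above the minimum at the reactant end of the path, with C2-C9 at 2.68 Å (bond order 0.05), O7-C6 at 1.48 Å (0.85).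

Where does the transition state lie? The transition state lies at 38% of the stretch of the path in which the bonds change. For the height of that saddle point, the calculation gives a barrier that comes to 21.8 kcal/mol in electronic energy above the minimum at the reactant end of the path at ωB97M-V/def2-TZVP//B3LYP-D3(BJ)/def2-SVP in the gas phase. Beside it stands a barrier that comes to 17.3 kcal/mol in electronic energy above the minimum at the reactant end of the path at B3LYP-D3(BJ)/def2-SVP in the gas phase. The blind forecast of 24.0 kcal/mol for the barrier in electronic energy above the minimum at the reactant end of the path at B3LYP-D3(BJ)/def2-SVP in the gas phase turned out 6.7 kcal/mol too high. On position along the path, the blind forecast that the transition state would be early holds: early or late is judged here by the bond orders: on average the two forming and breaking bonds have come 34% of their way at the transition state (early under 40%, late over 60%), which makes it early; the place on the way, in per cent of the stretch, is a second measure. The blind forecast that the path would run in one stage holds: along the path the bonds change in one stage.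

Do the two bonds change together or one after the other? C2-C9 reaches half of its change at 52% of the stretch of the path in which the bonds change, and O7-C6 reaches half of its change at 45% of that stretch. The blind forecast that O7-C6 would change before C2-C9 along the path has the numbers leaning its way: they put O7-C6 ahead, though not by enough on every measure for a firm call.

Now return to C2-C9 and O7-C6 once more: at 50% of the stretch of the path in which the bonds change, the electronic energy at B3LYP-D3(BJ)/def2-SVP in the gas phase is 14.8 kcal/mol above the minimum at the reactant end of the path, with C2-C9 at 2.16 Å (bond order 0.45), O7-C6 at 1.86 Å (0.39). From the point at 50% of that stretch the energy has 56.4 kcal/mol yet to fall to the minimum at the product end of the path. The step as a whole has a -41.6 kcal/mol reaction energy in electronic energy between the minima at the two ends of the path at B3LYP-D3(BJ)/def2-SVP in the gas phase.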